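How high is the barrier of the step `C/[N+:6]([CH2-:8])=[CH:4]/[C:1](C)=O.FC(F)(F)C[C:2]#[CH:3]>>C[N:6]1[CH2:8][CH:3]=[C:2](CC(F)(F)F)[C@@H:4]1[C:1](C)=O`, how long are the two forming bonds at the transition state, and where on the path does that transition state stand?

The forecaster thought that C4 and C8 would be very different ends of the reacting unit. The step drawn here, read from left to right, is a 1,3-dipolar cycloaddition of an azomethine ylide to an alkyne. Partner A is `[CH2-:8]/[N+:6](C)=[CH:4]\[C:1](C)=O`, which bears C1, C4, N6 and C8, and partner B is `[CH:3]#[C:2]CC(F)(F)F`, which bears C2 and C3. In the drawing, C4 bears the acetyl group through C1, and C8 is a bare methylene with the formal negative charge. N6 carries a methyl group and the formal positive charge. C3 is the terminal alkyne carbon, and C2 bears the trifluoroethyl chain. Two bonds must form, C4-C2 and C8-C3. The drawn product holds a five-membered ring with one nitrogen atom, the C4-N6 double bond has become a single bond, and the triple bond of partner B has become the double bond of that ring.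

The forecaster reasoned that the acetyl group would spread the negative charge of C4 onto its oxygen. It reasoned that C4 would be the stabilized and less nucleophilic end. The bare methylene C8 was thought to hold a more reactive and more localized charge. The forecaster judged the alkyne to be unactivated, since the intervening methylene would weaken the pull of the trifluoromethyl group. It assumed that C2 and C3 would be nearly equal as electrophiles. The forecaster expected C8-C3 to be the shorter forming bond at the transition state, with C4-C2 the longer one. The forecaster reasoned that the unactivated alkyne and the acyl-stabilized end at C4 would push the barrier up compared with a partner bearing an electron-withdrawing group. The forecaster concluded that the transition state would stand in the central region of the path, neither reactant-like nor product-like.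

The path runs in one stage. Around C8, the optimised saddle point has C8-C3 at 2.29 Å at the transition state. The forecast of 2.20 Å for C8-C3 proved 0.09 Å too short, which counts as a hit. Around C4, the geometry has C4-C2 at 2.60 Å. The forecast of 2.48 Å for C4-C2 proved 0.12 Å too short, which counts as a hit. For the finished ring the calculation has C4-C2 at 1.52 Å at the product end of the path and C8-C3 at 1.50 Å.

How far have the bonds come at the saddle point? Charges are IAO charges and bond orders are Wiberg bond orders in the IAO basis, at B3LYP-D3(BJ)/def2-SVP. For the new contacts, the structure carries C4-C2 with a bond order of 0.17 at the transition state and C8-C3 with a bond order of 0.28. Among the bonds of the partners themselves stand C2-C3 with a bond order of 2.59, C4-C1 with a bond order of 1.17 and C8-N6 with a bond order of 1.39. In terms of progress, C4-C2 stands at 17% of its change in bond order, and C8-C3 stands at 27% of its change in bond order. The two forming bonds have made 22% of their change in bond order on average. The pair has a synchronicity of 0.79 at the transition state. The blind forecast that the transition state would be central does not hold: the saddle point is early.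

On charge, partner A has given up 0.10 e of charge at the transition state, and partner B has taken up 0.10 e of charge at the transition state.

Energies come next, and energies are given in electronic energy at ωB97M-V/def2-TZVP//B3LYP-D3(BJ)/def2-SVP in the gas phase and a barrier is counted from the complex of the two partners, unless something else is named. The step as a whole comes with a -65.7 kcal/mol reaction energy between the minima at the two ends of the path, in electronic energy at ωB97M-V/def2-TZVP//B3LYP-D3(BJ)/def2-SVP in the gas phase. Each partner must be distorted into its transition-state shape on the way to the saddle point. The electronic distortion energy of partner B at B3LYP-D3(BJ)/def2-SVP in the gas phase, 10.5 kcal/mol, is larger than that of partner A, 7.5 kcal/mol. Set against that cost stands an electronic interaction energy of -17.8 kcal/mol between the two distorted partners at the transition state at B3LYP-D3(BJ)/def2-SVP in the gas phase.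

The frontier orbitals of partner A are the HOMO of partner A at -5.2 eV at B3LYP-D3(BJ)/def2-SVP and the LUMO of partner A at -1.3 eV at B3LYP-D3(BJ)/def2-SVP. Partner B has the HOMO of partner B at -7.9 eV at B3LYP-D3(BJ)/def2-SVP and the LUMO of partner B at 0.5 eV at B3LYP-D3(BJ)/def2-SVP. The gap from the HOMO of partner B to the LUMO of partner A at B3LYP-D3(BJ)/def2-SVP, 6.7 eV, is larger than the gap from the HOMO of partner A to the LUMO of partner B at B3LYP-D3(BJ)/def2-SVP, 5.7 eV.

The remaining question is the height of the barrier. With the saddle point and the minima on both sides kept as optimised at B3LYP-D3(BJ)/def2-SVP, the barrier in electronic energy above the complex of the two partners in the gas phase comes to 10.4 kcal/mol at B3LYP-D3(BJ)/def2-SVP, 12.2 kcal/mol at B3LYP-D3(BJ)/def2-TZVP, 11.6 kcal/mol at M06-2X/6-311+G(d,p), 12.8 kcal/mol at M06-2X/def2-TZVP and 12.6 kcal/mol at ωB97M-V/def2-TZVP. The blind forecast of 14.5 kcal/mol for the barrier in electronic energy above the complex of the two partners at ωB97M-V/def2-TZVP//B3LYP-D3(BJ)/def2-SVP in the gas phase proved 1.9 kcal/mol too high, which counts as a hit.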